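Let us begin at the reactant end of the path, before any bond has started to change. You have one molecule in front of you, a single ring, and the step runs `O=[C:9]1[CH2:6][C:4](C(F)F)=[C:7](Cl)[CH2:2][O:8]1>>O=[C:9]=[O:8].FC(F)[C:4](=[CH2:6])[C:7](Cl)=[CH2:2]`. As drawn, from left to right, this step is a retro-hetero-Diels-Alder loss of carbon dioxide from a 3,6-dihydro-2-pyranone to a diene.

Walk round the ring with me and count its atoms: C9, C6, C4, C7, C2 and O8, six of them. What is C9? It is the carbonyl carbon, carrying an oxygen outside the ring and joined inside the ring to C6 and to O8, so the ring contains an ester linkage. C6 is a methylene carbon, with C9 on one side and C4 on the other. C4 and C7 share the one carbon-carbon double bond of the ring. C2 is another methylene carbon, with C7 on one side and O8 on the other.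

What does the ring carry at these atoms? C4 bears a difluoromethyl group, and C7 bears a chlorine atom. Each of these two substituted carbons stands next to a methylene carbon: C4 next to C6, and C7 next to C2. C6 and C2 carry two hydrogens each and nothing else.

Now, which bonds change? Two bonds break: C6-C9 breaks, and C2-O8 breaks. As drawn, no new bond forms between separate atoms; the remaining changes are changes of order. Look at the small fragment. C9 keeps its carbonyl oxygen, and O8-C9 rises to a double bond, which gives carbon dioxide, `O=C=O`. What becomes of the four carbons that remain? C6-C4 rises to a double bond. C7-C2 rises to a double bond. C4-C7 drops to a single bond. The ring has opened into a chain of four carbons in the order C6, C4, C7, C2, and this chain is the diene, `[CH2:2]=[C:7](Cl)[C:4](=[CH2:6])C(F)F`, with a methylene end at C6 and another at C2. The difluoromethyl group stays on C4 and the chlorine atom stays on C7, and these are now the two inner carbons of the diene.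

How far a bond has come means the share that it has made of its change in Wiberg bond order between the path's two ends; energies are electronic, at B3LYP-D3(BJ)/def2-SVP, in the gas phase, counted from the minimum at the reactant end of the path. 46.0 kcal/mol up to the saddle point, -0.4 kcal/mol from end to end of the path. The saddle point has C6-C9 at 1.80 Å (bond order 0.58) and C2-O8 at 2.13 Å (bond order 0.31). The 409 steps of its class, computed alike, have a median of 53% for how far the two breaking bonds have come at the saddle point, and eight of ten lie between 50% and 56%; here it is 54% on the mean: this step lies inside that span. These steps split at their median reaction energy, -0.4 kcal/mol: the half with the lower reaction energies has its saddle points at a median of 53%, the other half at 54%: within a point of each other: in this class the two halves do not part; this step is of the half with the lower reaction energies. Its class beside two others computed alike, in the order of their median reaction energies; each gives that median and the median of how far the bonds have come at the saddle points: 1,461 steps of the kind a 1,3-dipolar cycloaddition of a nitrile oxide to an alkene: -34.6 kcal/mol, 26%; 209 steps of the kind a four-electron ring opening of a 2H-oxete: -27.6 kcal/mol, 48%; this step's own class, 409 steps: -0.4 kcal/mol, 53%. In 0 of every 100 steps of this step's class the bond that stands in C6-C9's place is further along at the saddle point than the one in C2-O8's, in 100 the other way round; in 0 the two are level or no call can be made; in this step C2-O8 is the further along. A next step of this step's class has 3 points to allow for around the class's median: eight of ten or more of its steps keep within that. At the more reliable ωB97M-V/def2-TZVP the median reaction energy for the 1,3-dipolar cycloaddition of a nitrile oxide to an alkene would be about -45 kcal/mol in place of -34.6 kcal/mol.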